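What did the forecaster have in front of it? Two drawn molecules, a drawn product, and the bonds that change. What it lacked was every computed quantity: no length, no energy, no charge. The whole step reads `C[C:5](C)=[C:2]=O.C[C:3]1=[CH:1]C1>>C[C:5]1(C)[C:2](=O)[C@@H:1]2C[C@:3]12C`, and partner A is `C[C:5](C)=[C:2]=O`, which bears C2 and C5, and partner B is `C[C:3]1=[CH:1]C1`, which bears C1 and C3. In the drawing, C2 is bonded to the oxygen atom and to C5, and C5 bears two methyl groups. C3 bears one methyl group, while C1 bears only a hydrogen atom. C2-C1 forms and C5-C3 forms, so a four-membered ring is joined onto the three-membered ring that remains.

How did the reasoning go from there? The forecaster reasoned that C2 would be the electrophilic site and would reach for the alkene carbon C1. It reasoned that attack at C1 should build positive character on C3, where the methyl group could stabilise it. The forecaster expected C2-C1 to be the more developed contact at the transition state, and it expected C5-C3 to trail. Three methyl groups meet at the second contact, and the forecaster thought that they would push C5 and C3 apart. The forecaster argued that the double bond of the small ring should be cheap to bend toward its product shape. It judged that the alkyl groups on the other partner would count against this only in part, and on this ground it expected the climb from the complex of the two molecules to be easy. With one bond developed and the other only starting, the transition state should lie toward the reactant side of the path.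

What has to be known to test this? The geometry of the saddle point comes before anything else. For the contact between C2 and C1, the optimised structure has a C2-C1 distance of 1.85 Å at the transition state. On this bond, the forecast of 1.92 Å for C2-C1 was 0.07 Å too long, which counts as a hit. What of the contact that carries the methyl groups? There the same structure shows a C5-C3 distance of 3.04 Å. The forecast of 2.72 Å for C5-C3 was 0.32 Å too short.

Distances alone do not say how much bonding is present, and a measure is needed: by bond order is meant the Wiberg bond order in the IAO basis, by charge the IAO charge, at B3LYP-D3(BJ)/def2-SVP. By that measure C2-C1 has covered 48% of the way to its product bond order at the transition state, and C5-C3 has covered 11% of the way to its product bond order. Over both bonds, the two forming bonds have made 29% of their change in bond order on average. As to where the saddle point lies on the path, the blind forecast that the transition state would be early holds: the transition state is early.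

How high is the climb? A convention must be fixed before any energy is named: the level is ωB97M-V/def2-TZVP//B3LYP-D3(BJ)/def2-SVP in the gas phase and the energies are given in electronic energy with zero-point energy, unless something else is named; a barrier is counted from the complex of the two partners. From the complex to the saddle point the calculation finds a 20.1 kcal/mol barrier in electronic energy with zero-point energy above the complex of the two partners at ωB97M-V/def2-TZVP//B3LYP-D3(BJ)/def2-SVP in the gas phase. For the height, the blind forecast of 12.0 kcal/mol for the barrier in electronic energy with zero-point energy above the complex of the two partners at ωB97M-V/def2-TZVP//B3LYP-D3(BJ)/def2-SVP in the gas phase was 8.1 kcal/mol too low.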